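At the reactant end of the path stands `c1cncc(/[C:4](=[CH:5]/[CH:7]=[CH2:3])[CH:1]=[CH2:2])c1`, an open chain of six labelled carbon atoms that carries a pyridyl ring on C4. Read along the chain, the atoms run C2, C1, C4, C5, C7, C3. Three double bonds are drawn in it, C1-C2, C5-C4 and C3-C7, and they are separated by the single bonds C4-C1 and C7-C5. The two chain ends, C2 and C3, are methylene carbons and are not bonded to one another. The product is `c1cncc([C:4]2=[CH:1][CH2:2][CH2:3][CH:7]=[CH:5]2)c1`, in which these same six atoms make up a six-membered ring, with the pyridyl group still attached to C4.

Comparison of the two drawings gives the list of changes. The bond C3-C2 forms and closes the ring. Each of C1-C2, C5-C4 and C3-C7 drops to a single bond. Each of C4-C1 and C7-C5 rises to a double bond. No bond of the chain breaks outright, and the pyridyl ring is drawn the same on both sides. The whole reaction is written as `c1cncc(/[C:4](=[CH:5]/[CH:7]=[CH2:3])[CH:1]=[CH2:2])c1>>c1cncc([C:4]2=[CH:1][CH2:2][CH2:3][CH:7]=[CH:5]2)c1`.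

The drawings leave several things open. Does the change run through one stage or through several? How wide is the gap between C2 and C3 at the beginning of the stretch in which the bonds change, and what has the molecule already paid in energy there? Where on that stretch does the transition state lie, and how high is it? What remains of the ring closure near the product end?

Two conventions are needed to read the answers. As to energies, what follows is electronic energy at B3LYP-D3(BJ)/def2-SVP in the gas phase wherever nothing else is named, with each barrier counted from the minimum at the reactant end of the path. As to bonding, bond orders are Wiberg bond orders in the IAO basis.

On the shape of the profile, the path has a single stage. The thing to look at near its start is the pair of methylene ends, C2 and C3, which are the only atoms that acquire a new neighbour. 1% into the stretch of the path in which the bonds change, the electronic energy at B3LYP-D3(BJ)/def2-SVP in the gas phase stands at 6.4 kcal/mol above the minimum at the reactant end of the path; C3-C2 is 2.81 Å long (bond order 0.06).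

The next thing to look for is the top of the profile and its place along the stretch. According to the calculation, the transition state lies at 49% of the stretch of the path in which the bonds change, and judged by how far the bond changes have come, the transition state is central. The climb to this saddle point comes out as a barrier of 19.2 kcal/mol in electronic energy above the minimum at the reactant end of the path at B3LYP-D3(BJ)/def2-SVP in the gas phase. A single-point energy on the same geometries yields a barrier of 23.2 kcal/mol in electronic energy above the minimum at the reactant end of the path at ωB97M-V/def2-TZVP//B3LYP-D3(BJ)/def2-SVP in the gas phase.

How does the new bond stand relative to the saddle point? In the computed bond orders, C3-C2 is half changed at 54% of the stretch of the path in which the bonds change.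

Beyond the top, attention returns to the distance between C2 and C3 and to the energy of the closing ring, now close to the product end. 95% into the stretch of the path in which the bonds change, the electronic energy at B3LYP-D3(BJ)/def2-SVP in the gas phase stands at 9.5 kcal/mol below the minimum at the reactant end of the path; C3-C2 is 1.73 Å long (bond order 0.94).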